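What can be said with certainty before any calculation is consulted? The same two molecules start both paths: `C/[N+:2]([O-:7])=[CH:3]/c1ccccc1Cl` and `FC(F)(F)C[C:1]#[CH:9]`. In the one, N2 carries a formal positive charge, holds O7 with its formal negative charge, and is double-bonded to C3, the carbon that bears the chlorophenyl ring. In the other, C1 and C9 share a triple bond; C1 bears the trifluoroethyl group and C9 bears a hydrogen. O7 and C3 must each find a partner at an end of that triple bond, and the structures allow two pairings.

On the path named substituted carbon at oxygen, drawn as `C/[N+:2]([O-:7])=[CH:3]/c1ccccc1Cl.FC(F)(F)C[C:1]#[CH:9]>>C[N:2]1[O:7][C:1](CC(F)(F)F)=[CH:9][C@H:3]1c1ccccc1Cl`, C3-C9 forms and O7-C1 forms. On the path named substituted carbon at carbon, drawn as `C/[N+:2]([O-:7])=[CH:3]/c1ccccc1Cl.FC(F)(F)C[C:1]#[CH:9]>>C[N:2]1[O:7][CH:9]=[C:1](CC(F)(F)F)[C@@H:3]1c1ccccc1Cl`, C3-C1 forms and O7-C9 forms. Either way a five-membered ring closes, C3-N2 drops to a single bond, and the link between C1 and C9 is drawn double in the product. In their bonds, the drawings differ in one thing only: which end of the triple bond meets O7, and which meets C3. The products are drawn with opposite configurations at C3, but that is arbitrary, since each path gives both enantiomers.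

The drawings leave three things open. How far have the new bonds come at each transition state? How high is each barrier? Which of the two paths has the lower one?

On each path the reacting atoms form a ring of five atoms at the transition state, and its size alone separates nothing. Distances are needed, and a distance alone leaves open how much bond exists. For that second measure, bond orders are Wiberg bond orders in the IAO basis, at B3LYP-D3(BJ)/def2-SVP. Begin with the substituted carbon at oxygen path. The optimised saddle point shows lengths of 2.17 Å for C3-C9 and 2.09 Å for O7-C1 at the transition state of the substituted carbon at oxygen path. How much of each new bond exists there? C3-C9 stands at 35% of its change in bond order, and O7-C1 stands at 31% of its change in bond order.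

The rival path must answer the same two questions. Its saddle point has lengths of 2.24 Å for C3-C1 and 2.00 Å for O7-C9 at the transition state of the substituted carbon at carbon path. As for bond order, C3-C1 stands at 32% of its change in bond order, and O7-C9 stands at 34% of its change in bond order.

Geometry leaves the heights open, and a height means nothing until its reference is stated. Here, unless something else is named, barriers are counted from the separated molecules and given in electronic energy, in the gas phase, at ωB97M-V/def2-TZVP//B3LYP-D3(BJ)/def2-SVP. Now the heights themselves: from the substituted carbon at carbon path to the substituted carbon at oxygen path the barrier in electronic energy above the separated molecules at ωB97M-V/def2-TZVP//B3LYP-D3(BJ)/def2-SVP in the gas phase goes down by 1.4 kcal/mol, from 13.5 kcal/mol to 12.1 kcal/mol.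

Can a gap like this carry a verdict? Only part of the levels tried name the same winner. Here the verdict stands at ωB97M-V/def2-TZVP: the substituted carbon at oxygen path is favoured over the substituted carbon at carbon path, of the paths computed.

What, then, can be said of the saddle points themselves? How do the two new bonds of the substituted carbon at carbon path stand to each other? At the transition state of the substituted carbon at carbon path, O7-C9 and C3-C1 are about equally far along. Where along the paths do the saddle points lie? The transition state is early in both paths.

What of the two products? The reaction energy in electronic energy between the separate, relaxed molecules of the two sides at ωB97M-V/def2-TZVP//B3LYP-D3(BJ)/def2-SVP in the gas phase on the substituted carbon at carbon path, -49.9 kcal/mol, and that on the substituted carbon at oxygen path, -50.5 kcal/mol, are about the same.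

One check remains: what do the barriers look like at the level used for the geometries? The barrier in electronic energy above the separated molecules at B3LYP-D3(BJ)/def2-SVP in the gas phase on the substituted carbon at carbon path, 8.0 kcal/mol, and that on the substituted carbon at oxygen path, 8.4 kcal/mol, are about the same.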